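Question: for the step `C[C:1](C[CH:5](O)[CH:8]=[CH2:9])=[O:6]>>C[C:1]1([OH:6])C[CH:5]1O.[CH:9]#[CH:8]`, how high is the barrier, where on the path does the transition state lie, and what are the lengths of O6-H9 and C5-C8 there?

The forecaster pictured a fragmentation akin to a retro-ene reaction, one in which the freed carbon would close onto the carbonyl carbon in place of leaving an enol. The forecaster reasoned that the hydrogen to be moved sits in a vinylic carbon-hydrogen bond, among the strongest of its kind, and that the carbonyl oxygen should be a weak base to receive it. It reasoned that making acetylene out of a vinyl group should cost energy, and that closing a three-membered ring should cost energy as well. The hydroxyl group on the carbinol carbon was expected to give some stabilisation to whatever partial radical or cationic character builds there, and the methyl group was expected to be a spectator. The forecaster argued that the closing ring would force the cyclic array away from the chair of an ordinary ene transition state. From all this the forecaster concluded that the barrier should be very high. The forecaster inferred that an energy-consuming step of this kind should have a late transition state, with the breaking carbon-carbon bond expected to be stretched already and the new bond from oxygen to hydrogen expected to be close to complete.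

Now the structures as drawn. The reactant `C[C:1](C[CH:5](O)[CH:8]=[CH2:9])=[O:6]` carries a methyl ketone and, one methylene group away, a carbinol carbon C5 that bears a hydroxyl group and a vinyl group. The products are the cyclopropanediol `C[C:1]1([OH:6])C[CH:5]1O` and acetylene, `[CH:9]#[CH:8]`. To get there, C5-C1 forms and closes the three-membered ring, O6-H9 forms, C5-C8 breaks and C9-H9 breaks. The reacting atoms C1, O6, H9, C9, C8 and C5 make up a ring of six atoms at the transition state.

On the geometry, the calculation gives lengths of 1.90 Å for C5-C1 and 1.13 Å for O6-H9 and 2.30 Å for C5-C8 and 1.46 Å for C9-H9 at the transition state. For reference, the calculation finds C5-C8 measuring 1.51 Å at the reactant end of the path and C9-H9 measuring 1.09 Å. At the other end it gives C5-C1 measuring 1.50 Å at the product end of the path and O6-H9 measuring 0.97 Å. The saddle point has a single imaginary frequency of 924i cm-1. In that mode, C9-H9 makes up 55% of the stretching of the four forming and breaking bonds in the imaginary mode, and O6-H9 makes up 40% of the stretching of the four forming and breaking bonds in the imaginary mode.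

How far have the bonds changed at this point? A convention is needed here: bond orders are Wiberg bond orders in the IAO basis and charges are IAO charges, at B3LYP-D3(BJ)/def2-SVP. By that count the calculation finds that the four forming and breaking bonds have made 62% of their change in bond order on average at the transition state. Bond by bond, C5-C1 stands at 50% of its change in bond order, and C5-C8 stands at 69% of its change in bond order. As for the course of the path, along the path the bonds change in one stage.

Then the energies, again with a convention: barriers are counted from the minimum at the reactant end of the path; unless something else is named they are given in electronic energy, in the gas phase, at M06-2X/def2-TZVP//B3LYP-D3(BJ)/def2-SVP. The calculation gives a 99.0 kcal/mol barrier in electronic energy above the minimum at the reactant end of the path at M06-2X/def2-TZVP//B3LYP-D3(BJ)/def2-SVP in the gas phase. For the step as a whole it gives a reaction energy of 51.1 kcal/mol in electronic energy between the minima at the two ends of the path at M06-2X/def2-TZVP//B3LYP-D3(BJ)/def2-SVP in the gas phase.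

The verdicts follow, item by item. On the barrier: the blind forecast of 66.0 kcal/mol for the barrier in electronic energy above the minimum at the reactant end of the path at M06-2X/def2-TZVP//B3LYP-D3(BJ)/def2-SVP in the gas phase came out 33.0 kcal/mol too low. On the position of the transition state: the blind forecast that the transition state would be late holds: the transition state is late. On the bond from oxygen to hydrogen: the blind forecast of 1.25 Å for O6-H9 at the transition state came out 0.12 Å too long, which counts as a hit. On the breaking carbon-carbon bond: the forecast of 2.15 Å for C5-C8 came out 0.15 Å too short, which counts as a hit.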